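A: Take `[H]/[N:13]=[N:11]/[C-:4]=[N+](/C)N.O=[C:9]=[NH:2]>>CN(N)[c:4]1[nH:2][c:9](=O)[nH:13][n:11]1` as the first reaction. Two bonds form in it, N2-C4 and N13-C9, and none breaks. Then take `C[C-:12]=[N+:10]=[C:3](C)[C:6](O)=[CH2:1]>>C[C:12]1=[N:10][C:3](C)=[C:6](O)[CH2:1]1` as the second reaction. One bond forms in it, C1-C12, and again none breaks.

B: Stay with N2-C4. Name the atoms at its two ends.

A: C4 sits in the chain molecule, `[H]/[N:13]=[N:11]/[C-:4]=[N+](/C)N`. It carries the formal minus charge, and it is double-bonded to a nitrogen with the formal plus charge. That nitrogen bears a methyl group and an amino group. On its other side C4 is bonded to N11, and N11 is double-bonded to N13, which ends the chain with its hydrogen. N2 sits in the small partner, `O=[C:9]=[NH:2]`, which is isocyanic acid: N2 with its hydrogen is double-bonded to C9, and C9 is double-bonded to oxygen.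

B: So N13-C9 closes the ring. Count it, starting at C4.

A: From C4 to N2, on to C9, to N13, to N11 and back to C4: five ring atoms, in `CN(N)[c:4]1[nH:2][c:9](=O)[nH:13][n:11]1`. Three of them are nitrogen and two are carbon. C9 keeps its oxygen as a carbonyl group. N2 and N13 each carry a hydrogen, and N11 carries none. The nitrogen with the methyl and amino groups now stands outside the ring, attached to C4.

B: N2-C9 is drawn double in the small partner, and N13-N11 is drawn double in the chain. Where do they end up?

A: Both stand in the ring of the product, N2-C9 between the carbonyl carbon and a ring nitrogen, N13-N11 between two ring nitrogens. The product is one neutral molecule. The plus and the minus of the chain are gone, and a ring is there that neither reactant had.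

B: Now C12 in the second reaction. Name its neighbours.

A: In `C[C-:12]=[N+:10]=[C:3](C)[C:6](O)=[CH2:1]` C12 bears a methyl group and the formal minus charge, and it is double-bonded to N10, which has the formal plus charge. N10 is double-bonded in turn to C3, which bears another methyl group. C3 is single-bonded to C6. C6 bears a hydroxyl group and is double-bonded to C1, the methylene end of the chain.

B: C1-C12 closes a ring, then. Walk around it.

A: C1, C12, N10, C3, C6 and back to C1: five ring atoms again, in `C[C:12]1=[N:10][C:3](C)=[C:6](O)[CH2:1]1`. C1-C6 drops to a single bond. C6-C3 rises to a double bond. C3-N10 drops to a single bond. The hydroxyl group is still on C6, the methyl groups are still on C12 and C3, and C1 is now a ring methylene. Here too the formal charges are gone.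

B: So C6 has a double bond at both ends of the reaction, to C1 in the chain and to C3 in the ring. Put the two reactions side by side, starting from the carbon that bore the minus charge.

A: In each reaction a chain carries a plus on a nitrogen and a minus on the carbon next to it. In each the new bond runs to that carbon, and in each the product is a neutral five-membered ring. The rings themselves are unlike: the first reaction's has three nitrogen atoms and a carbonyl group, the second reaction's has one nitrogen atom and a hydroxyl group on a ring carbon. Lining the two drawings up, two molecules go into the first reaction, one into the second reaction; in neither is a hydrogen among the atoms whose bonds form or break. The level is ωB97M-V/def2-TZVP on geometries from B3LYP-D3(BJ)/def2-SVP in the gas phase throughout; the first reaction's barriers are counted from the separated molecules, the second's from the minimum at the reactant end of the path. Temperature 298.15 K; zero-point and thermal terms from a frequency calculation at B3LYP-D3(BJ)/def2-SVP. The barrier of the first reaction, kind by kind, in kcal/mol: 7.6 (electronic energy), 10.4 (with zero-point energy), 9.0 (enthalpy), 22.7 (free energy, harmonic, 1 atm), 21.0 (free energy, low modes after Grimme, 1 M). The second reaction's barrier in kcal/mol: electronic energy 8.6; with zero-point energy 8.4; enthalpy 7.7; free energy (harmonic, 1 atm) 9.6; free energy (low modes after Grimme, 1 M) 9.2.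

B: N2 and C9 arrive on a separate molecule. C1 and C12 already sit in one chain.

A: At 298.15 K a move of the standard state from 1 atm to 1 M takes 1.9 kcal/mol (RT ln 24.46) off a free-energy barrier where two molecules become one saddle point, as in the first reaction; where one species goes in, as in the second reaction, it changes nothing. The low modes' treatment after Grimme moves the first reaction's barrier by about +0.3 and the second's by about -0.4 kcal/mol in the last step, apart from the standard state.

B: Place the ring with its carbonyl group at C9 beside the ring with its hydroxyl group.

A: For the two ring closures as computed, in electronic energy the two barriers lie within 1.0 kcal/mol of each other; in free energy (low modes after Grimme, 1 M) the first reaction's is the higher by 11.8 kcal/mol. The first reaction joins a chain to a small molecule, and the second joins two atoms of one chain. Counted as the first reaction's barrier less the second's, the gap goes from -1.0 kcal/mol in electronic energy to +11.8 kcal/mol in free energy (low modes after Grimme, 1 M); of this change by +12.8 kcal/mol, zero-point energy gives +3.0, the step to enthalpy -0.7, the step to free energy +11.8 and the last step -1.3 kcal/mol. The largest of the four parts is that of the step to free energy; the step to free energy and the last step pull against each other.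

B: The methyl groups ride along in both drawings, outside the rings.

A: Across the same two closures, going from enthalpy to free energy (harmonic, 1 atm) moves the first reaction's barrier by +13.7 and the second reaction's by +1.9 kcal/mol: the first reaction's step is the higher by 11.8 kcal/mol.

B: Back to the two partners joined at N2-C4 and N13-C9.

A: The first reaction: translation +10.8, rotation +4.8, vibrations -1.9 kcal/mol: together the step of +13.7 kcal/mol from enthalpy to free energy (harmonic, 1 atm). For the lone chain closing at C1-C12, the second reaction's step from enthalpy to free energy (harmonic, 1 atm), +1.9 kcal/mol, by its parts: 0.0 from translation, +0.1 from rotation, +1.8 kcal/mol from vibrations. Two molecules are one structure at the saddle point of the first reaction, and one molecule is still one structure at the saddle point of the second. Side by side, of the two steps from enthalpy to free energy, the motion of whole molecules (translation and rotation) gives +15.6 in the first reaction and +0.1 kcal/mol in the second reaction: in the first reaction the vibrations give back a part of what the lost motion costs. In our pair of ring closures, the step from enthalpy to free energy is the higher for the reaction from two molecules, as in 100 of 100 pairs of this kind. Two molecules that move and turn freely become one structure at the saddle point; motions of whole molecules become vibrations, entropy is lost, and at 298.15 K that loss raises the free-energy barrier.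

B: Turn to the bonds inside the ring closed by C1-C12.

A: Inside the two closing rings, adding zero-point energy moves the second reaction's barrier by -0.2 and the first reaction's by +2.8 kcal/mol: the second reaction's step is the lower by 3.0 kcal/mol.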